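What could the forecaster see, and what stayed hidden? It saw the two structures, the bonds that change, the level and the medium, and it saw no number of the calculation. The step as drawn is `[BH3-:8][NH3+:3].CC(C)(c1ccco1)[CH:2]=[O:9]>>[BH2:8][NH2:3].CC(C)(c1ccco1)[CH2:2][OH:9]`. The step drawn here, read from left to right, is a transfer of two hydrogens from an amine borane to a carbonyl group. Partner A is `[BH3-:8][NH3+:3]`, which bears N3, H3, H8 and B8, and partner B is `CC(C)([CH:2]=[O:9])c1ccco1`, which bears C2 and O9.

On the left, N3 carries H3, B8 carries H8, and B8 and N3 are joined. In the drawing, H3-O9 and H8-C2 form, H3-N3 and B8-H8 break, and C2-O9 drops to a single bond. On the right stands the alcohol, with O9 carrying the former H3 and C2 carrying the former H8. C2 sits next to a quaternary carbon that bears two methyl groups and a furan ring. What has to be settled is how high the barrier stands, how long the changing bonds are at the transition state, and where that point lies on the path. A drawing gives none of this.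

The forecaster reasoned that a carbonyl group unconjugated with the furan ring would accept a hydride readily. It expected the quaternary neighbour to hinder the approach of partner A to C2 and O9. The forecaster thought that the furan oxygen might compete weakly for the acidic proton and raise the cost of reaching the cyclic arrangement. The forecaster judged that these points would fix one figure for the barrier above the complex. The forecaster reasoned that the hydride would run a little ahead of the proton, since C2 would be the natural acceptor and O9 would turn basic only as the hydride arrived. The forecaster expected B8-H8 to be moderately stretched at the transition state, and H3-O9 should still be long there because the proton would lag. The forecaster pictured the hydride past its midpoint and the proton short of it, and it concluded that the transition state would be central.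

Now the energy, whose convention has to be fixed before any value means anything. The level is ωB97M-V/def2-TZVP//B3LYP-D3(BJ)/def2-SVP in the gas phase and the energies are given in free energy (low modes after Grimme, 1 atm), unless something else is named; a barrier is counted from the complex of the two partners. Is there a proper saddle point to count up to? The optimised structure has a single imaginary frequency of 797i cm-1. How high does it stand? The calculation gives a 13.0 kcal/mol barrier in free energy (low modes after Grimme, 1 atm) above the complex of the two partners at ωB97M-V/def2-TZVP//B3LYP-D3(BJ)/def2-SVP in the gas phase. The blind forecast of 23.0 kcal/mol for the barrier in free energy (low modes after Grimme, 1 atm) above the complex of the two partners at ωB97M-V/def2-TZVP//B3LYP-D3(BJ)/def2-SVP in the gas phase came out 10.0 kcal/mol too high.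

What is paid on the way up, and what comes back? Bending the partners into their saddle-point shapes has a price: the electronic distortion energy of partner A at B3LYP-D3(BJ)/def2-SVP in the gas phase, 19.3 kcal/mol, is larger than that of partner B, 14.3 kcal/mol. Against it stands an electronic interaction energy of -35.3 kcal/mol between the two distorted partners at the transition state at B3LYP-D3(BJ)/def2-SVP in the gas phase. And where does the step end? The whole path comes to a -16.3 kcal/mol reaction energy in free energy (low modes after Grimme, 1 atm) between the minima at the two ends of the path at ωB97M-V/def2-TZVP//B3LYP-D3(BJ)/def2-SVP in the gas phase.

Energies leave the geometry open, and the lengths have to be asked for bond by bond. H3 needs a look at both its partners. At N3 the calculation has H3-N3 at 1.03 Å at the reactant end of the path and H3-N3 at 1.15 Å at the transition state. On the side of O9 the structures give H3-O9 at 0.97 Å at the product end of the path and H3-O9 at 1.36 Å at the transition state. The forecast of 1.45 Å for H3-O9 came out 0.09 Å too long, which counts as a hit. The other hydrogen comes next. At C2 the structures have H8-C2 at 1.11 Å at the product end of the path and H8-C2 at 1.41 Å at the transition state. Beside boron stand B8-H8 at 1.23 Å at the reactant end of the path and B8-H8 at 1.36 Å at the transition state. The forecast of 1.38 Å for B8-H8 came out 0.02 Å too long, which counts as a hit.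

How far a bond has travelled needs a scale of its own. By bond order is meant the Wiberg bond order in the IAO basis, by charge the IAO charge, at B3LYP-D3(BJ)/def2-SVP. How much charge has crossed between the partners by then? Partner A has given up 0.24 e of charge at the transition state, and partner B has taken up 0.24 e of charge at the transition state. What of the heavy-atom skeleton? The saddle point has a bond order of 1.40 for C2-O9 at the transition state and a bond order of 0.91 for B8-N3. And the bonds to the moving hydrogens? Around H3, H3-O9 stands at 30% of its change in bond order, and H3-N3 stands at 30% of its change in bond order. Around H8, H8-C2 stands at 43% of its change in bond order, and B8-H8 stands at 45% of its change in bond order. The hydride is thus short of its midpoint, not past it as the forecaster pictured. Does the change come in stages? Along the path the bonds change in one stage. Where does that place the saddle point on the path? The four forming and breaking bonds have made 37% of their change in bond order on average at the transition state. The blind forecast that the transition state would be central does not hold: the saddle point is early.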